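All four paths start from the same two molecules, the diene `CC/[CH:1]=[CH:4]/[CH:3]=[CH2:2]` and the aldehyde `CC(=O)OC[CH:9]=[O:5]`. Each path joins the two ends of the diene, C1 and C2, to the two atoms of the carbonyl group of the aldehyde, C9 and O5, and at each transition state the reacting atoms form a ring of six atoms. Drawn in full, the exo meta path is `CC/[CH:1]=[CH:4]/[CH:3]=[CH2:2].CC(=O)OC[CH:9]=[O:5]>>CC[C@H:1]1[CH:4]=[CH:3][CH2:2][C@H:9](COC(C)=O)[O:5]1`. On every path C9-O5 drops to a single bond, C3-C4 rises to a double bond, and C2-C3 and C4-C1 drop to single bonds. The ethyl group stays on C1 and the acetoxymethyl group stays on C9 throughout. The paths part over which end of the diene meets which atom of the carbonyl group. On the two meta paths C2-C9 and C1-O5 form: the exo meta path ends in `CC[C@H:1]1[CH:4]=[CH:3][CH2:2][C@H:9](COC(C)=O)[O:5]1`, the endo meta path in `CC[C@@H:1]1[CH:4]=[CH:3][CH2:2][C@H:9](COC(C)=O)[O:5]1`. On the two ortho paths C1-C9 and C2-O5 form: the endo ortho path ends in `CC[C@@H:1]1[CH:4]=[CH:3][CH2:2][O:5][C@@H:9]1COC(C)=O`, the exo ortho path in `CC[C@H:1]1[CH:4]=[CH:3][CH2:2][O:5][C@@H:9]1COC(C)=O`. Within each pair the bonds made are the same, and the two paths go by the names exo and endo, with the acetoxymethyl group as the reference group; their products differ in the configuration at C1. Three things stay open. How far have the forming bonds come at each transition state? How high is each barrier? And what differs among the transition states and the products, alongside those barriers?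

The bonds come first, and for them the bond orders are of Wiberg's kind, in the IAO basis and the charges are IAO charges, at B3LYP-D3(BJ)/def2-SVP. Along the meta pair, on average the two forming bonds stand at 42% of their change in bond order at the transition state of the exo meta path, and on average the two forming bonds stand at 40% of their change in bond order at the transition state of the endo meta path. Along the ortho pair, on average the two forming bonds stand at 43% of their change in bond order at the transition state of the endo ortho path, and on average the two forming bonds stand at 42% of their change in bond order at the transition state of the exo ortho path. The transition state is central in all four paths. Which of the two new bonds has come further on the meta paths? At the transition state of the exo meta path, C1-O5 is less advanced than C2-C9, and at the transition state of the endo meta path, C2-C9 is further along than C1-O5. How evenly do the two new bonds grow on each of the four paths? In rising order of the synchronicity at the transition state: the exo meta path, 0.77, and the endo meta path, 0.79, about the same; the endo ortho path, 0.91, and the exo ortho path, 0.96, about the same.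

The energies come next, and unless something else is named, an energy here is an electronic energy at ωB97M-V/def2-TZVP on geometries from B3LYP-D3(BJ)/def2-SVP in the gas phase and a barrier is counted from the separated molecules. In rising order of the barrier in electronic energy above the separated molecules at ωB97M-V/def2-TZVP//B3LYP-D3(BJ)/def2-SVP in the gas phase: the endo meta path, 20.1 kcal/mol; the exo meta path, 21.7 kcal/mol; the endo ortho path, 23.8 kcal/mol; the exo ortho path, 26.7 kcal/mol. Within the meta pair, the barrier in electronic energy above the separated molecules at ωB97M-V/def2-TZVP//B3LYP-D3(BJ)/def2-SVP in the gas phase of the exo meta path lies 1.6 kcal/mol above that of the endo meta path. The endo meta path is favoured over the exo meta path, of the paths computed. For the endo ortho path, the barrier in electronic energy above the separated molecules at ωB97M-V/def2-TZVP//B3LYP-D3(BJ)/def2-SVP in the gas phase of the endo ortho path lies 3.7 kcal/mol above that of the endo meta path. Across all four paths the calculation shows a range of 6.6 kcal/mol between the lowest and the highest value of the barrier in electronic energy above the separated molecules at ωB97M-V/def2-TZVP//B3LYP-D3(BJ)/def2-SVP in the gas phase in the series.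

Now the charge that O5 carries at each transition state. In rising order of the charge on O5 at the transition state: the endo meta path, -0.48 e, and the exo meta path, -0.48 e, about the same; the endo ortho path, -0.45 e; the exo ortho path, -0.42 e. Does that charge go along with the barrier here? Among the four paths, in every pair that differs in both, the lower barrier in electronic energy above the separated molecules at ωB97M-V/def2-TZVP//B3LYP-D3(BJ)/def2-SVP in the gas phase goes with the more negative charge on O5 at the transition state; in one further pair the barrier differs though that charge does not. The carbon atoms of the forming ring come next. The endo meta path shows a charge of -0.29 e on C2 at the transition state of the endo meta path, a charge of 0.03 e on C1 and a charge of 0.16 e on C9. The exo meta path shows a charge of -0.30 e on C2 at the transition state of the exo meta path, a charge of 0.03 e on C1 and a charge of 0.14 e on C9. The endo ortho path shows a charge of -0.14 e on C1 at the transition state of the endo ortho path, a charge of -0.13 e on C2 and a charge of 0.15 e on C9. The exo ortho path shows a charge of -0.15 e on C1 at the transition state of the exo ortho path, a charge of -0.12 e on C2 and a charge of 0.14 e on C9.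

There remain the products, set against the separated starting molecules. In rising order of the reaction energy in electronic energy between the separate, relaxed molecules of the two sides at ωB97M-V/def2-TZVP//B3LYP-D3(BJ)/def2-SVP in the gas phase: the endo meta path, -30.2 kcal/mol; the exo meta path, -29.0 kcal/mol; the exo ortho path, -26.6 kcal/mol, and the endo ortho path, -25.8 kcal/mol, about the same. Does the reaction energy go along with the barrier here? Among the four paths, in every pair that differs in both, the lower barrier in electronic energy above the separated molecules at ωB97M-V/def2-TZVP//B3LYP-D3(BJ)/def2-SVP in the gas phase goes with the lower reaction energy between the separate, relaxed molecules of the two sides; in one further pair the barrier differs though the reaction energy does not.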